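Bonds first, and the drawing gives them straight away: `S=C1COc2ccccc2CN1c1cc[c:2]([Br:4])cc1.[Cu:1]<-1(<-[n]2c(-c3cccc[n]13)cccc2)[N:3]1C(CCC1)=O>>[Cu:1]<-1([Br:4])([N:3]2CCCC2=O)([c:2]2ccc(N3C(=S)COc4ccccc4C3)cc2)<-[n]2ccccc2-c2[n]1cccc2`. As the drawing has it, Cu1-C2 and Cu1-Br4 form, and C2-Br4 breaks. What happens here is the cleavage of an aryl-halogen bond at a neutral copper complex, an oxidative addition. Now read the metal. In the starting complex Cu1 bears bipyridine and a deprotonated pyrrolidinone. The pyrrolidinone sits on copper through its ring nitrogen N3, and the bipyridine through both of its ring nitrogens. Both geometries and energies were computed with the neural network potential OrbMol v2. The organic partner is a benzene ring carrying Br4 on C2 and, across that ring, the nitrogen of a cyclic thioamide. That thioamide ring also holds an ether oxygen and is fused to another benzene ring. In the final drawing, Cu1 carries the aryl group, the bromide, N3 and the bipyridine together.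

The drawing leaves some things open, so here are my questions. Are the partners separate molecules here, or a single unit? The two drawn molecules make up one complex at the start. Where does that complex come from? This is one step of the cycle, from a complex treated as formed. Is the aryl bromide already on the metal? At the start the aryl halide lies beside the complex and is not bound to Cu1, so the barrier holds its whole approach. Which spin state do we take? All three points were computed with paired spins, as a singlet.

Now the geometry. How far along is the aryl carbon on its way from bromine to copper? C2-Br4 moves from 1.90 Å through 2.25 Å at the saddle to 2.94 Å. At the transition state Cu1-C2 is 2.05 Å, at the end 1.90 Å. Cu1-Br4 is 2.37 Å at the saddle and 2.31 Å at the end. What about the nitrogen of the pyrrolidinone? At the saddle point Cu1-N3 is 1.95 Å, at the end 1.88 Å. And how does the shape around copper develop? The angle C2-Cu1-Br4 is 61° at the saddle and 88° at the end. At the saddle point the angle N3-Cu1-C2 is 92°, at the end 83°.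

Last, the energies, and what sort of energies they are. OrbMol v2 aims to copy ωB97M-V/def2-TZVPD, and a small network trained at that level on similar steps corrected its electronic energies. The electronic energies hold no zero-point energy. Gas-phase electronic energy is meant, counted from the first minimum. Reaching the saddle point takes a 33.3 kcal/mol barrier. The barrier starts from one conformer and arrangement of the partners, and a lower one may exist. Finally, the end lies 24.7 kcal/mol above the start, with a barrier of 8.6 kcal/mol for the way back. One nitrogen of the chelating ligand is held only loosely by copper once this step has ended.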